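In `C/[CH:5]=[CH:3]/[CH2:8][O:6][c:10]1cc[cH:11][cH:7][cH:2]1` the ether oxygen O6 joins two fragments. On one side it is bonded to C10 of a benzene ring, and the ring neighbour of C10 is C2, a carbon that bears one hydrogen; beyond C2 come C7 and C11, each also with one hydrogen. On the other side O6 is bonded to the methylene carbon C8, which is attached to the alkene carbon C3; C3 is doubly bonded to C5, and C5 carries a methyl group. The chain O6, C8, C3, C5 and the ring atoms C10 and C2 make up the six reacting atoms. In the product `C[C@H:5]([CH:3]=[CH2:8])[C@@H:2]1[C:10](=[O:6])C=C[CH:11]=[CH:7]1` C5 is attached to C2, and O6 is the oxygen of a ketone. The changes can be read off the two drawings. C2-C5 forms and O6-C8 breaks. C10-O6 rises to a double bond, and so does C8-C3, which leaves a terminal vinyl group. C3-C5 drops to a single bond, so C5 becomes a saturated centre bearing the methyl group, the vinyl group and the ring. C2 is now saturated as well, and the six-membered carbon ring is drawn as a cyclohexadienone. Both C2 and C5 are stereocentres in the product. At the saddle point the reacting atoms form a ring of six atoms with a boat shape. The saddle point and the minima on both sides were optimised at B3LYP-D3(BJ)/def2-SVP; every other level enters as a single point on those geometries.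

How high is the barrier of this step, and by how much does the number move when the level is changed? As for the convention, barriers are counted from the reactant at its lowest located minimum; unless something else is named they are given in electronic energy, in the gas phase, at B3LYP-D3(BJ)/def2-SVP. At the geometry's own level the calculation gives a barrier in electronic energy above the reactant at its lowest located minimum at B3LYP-D3(BJ)/def2-SVP in the gas phase that comes to 36.5 kcal/mol. For the energy of the product side against the reactant side it gives a reaction energy of 13.5 kcal/mol in electronic energy between the separate, relaxed molecules of the two sides at B3LYP-D3(BJ)/def2-SVP in the gas phase.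

What does another functional in the same basis set give? The calculation yields a barrier in electronic energy above the reactant at its lowest located minimum at ωB97X-D/def2-SVP//B3LYP-D3(BJ)/def2-SVP in the gas phase that comes to 44.9 kcal/mol. Set against the starting level, going from B3LYP-D3(BJ)/def2-SVP to ωB97X-D/def2-SVP//B3LYP-D3(BJ)/def2-SVP, in electronic energy in the gas phase, raises the barrier, counted from the reactant at its lowest located minimum, by 8.4 kcal/mol. The accompanying result for the two sides is a reaction energy of 12.1 kcal/mol in electronic energy between the separate, relaxed molecules of the two sides at ωB97X-D/def2-SVP//B3LYP-D3(BJ)/def2-SVP in the gas phase.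

The next level keeps the basis set once again, and the calculation gives a barrier in electronic energy above the reactant at its lowest located minimum at ωB97M-V/def2-SVP//B3LYP-D3(BJ)/def2-SVP in the gas phase that comes to 46.4 kcal/mol. In terms of the shift, going from B3LYP-D3(BJ)/def2-SVP to ωB97M-V/def2-SVP//B3LYP-D3(BJ)/def2-SVP, in electronic energy in the gas phase, raises the barrier, counted from the reactant at its lowest located minimum, by 9.9 kcal/mol. Beside it stands a reaction energy of 12.7 kcal/mol in electronic energy between the separate, relaxed molecules of the two sides at ωB97M-V/def2-SVP//B3LYP-D3(BJ)/def2-SVP in the gas phase.

What does the triple-zeta basis set give for the same quantities? The calculation gives a barrier in electronic energy above the reactant at its lowest located minimum at ωB97M-V/def2-TZVP//B3LYP-D3(BJ)/def2-SVP in the gas phase that comes to 43.5 kcal/mol, together with a reaction energy of 11.3 kcal/mol in electronic energy between the separate, relaxed molecules of the two sides at ωB97M-V/def2-TZVP//B3LYP-D3(BJ)/def2-SVP in the gas phase. Set against the geometry's own level, going from B3LYP-D3(BJ)/def2-SVP to ωB97M-V/def2-TZVP//B3LYP-D3(BJ)/def2-SVP, in electronic energy in the gas phase, raises the barrier, counted from the reactant at its lowest located minimum, by 7.0 kcal/mol.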